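`Cc1ccc([C:6]2=[CH:3][CH:7]=[CH:4][C@@H:9]2[SiH3:1])cc1`

One bond has to be made and one has to be broken: Si1-C4 forms and Si1-C9 breaks, so the silyl group walks from one ring carbon to the next. The ring's double bonds shift in the same step: C9-C6 rises to a double bond, C7-C3 rises to a double bond, C4-C7 drops to a single bond and C3-C6 drops to a single bond.

The starting material is `Cc1ccc([C:6]2=[CH:3][CH:7]=[CH:4][C@@H:9]2[SiH3:1])cc1`, a cyclopentadiene carrying a silyl group and a para-tolyl group. Its ring is a five-membered ring of carbon atoms with two double bonds. Going round from the carbon that bears the aryl group, the atoms run C6, C3, C7, C4, C9 and back to C6. C9 is the saturated ring carbon: it bears the silyl group and one hydrogen, and it is drawn as a stereocentre. It has two ring neighbours. On one side stands C6, which carries the para-tolyl group; on the other stands C4, which carries one hydrogen. C3 and C7 also carry one hydrogen each. The silyl group is a silicon atom with three hydrogens, and all three stay on silicon. The aryl ring and its methyl group are untouched by the change.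

The silicon lands on C4, the neighbour that carries a hydrogen. The product is `Cc1ccc([C:6]2=[CH:9][C@@H:4]([SiH3:1])[CH:7]=[CH:3]2)cc1`, an isomer of the starting material built on the same carbon ring. C4 is now the saturated ring carbon and the new stereocentre, holding the silyl group and its own hydrogen. C9 keeps its hydrogen and is now an alkene carbon of the ring. The para-tolyl group stays on C6. In the starting material, the carbon bearing silicon is bonded directly to the carbon bearing the aryl group; in the product, C9 stands between those two carbons.

For this reaction's class there is a card, counted over 43 reactions that we computed ourselves; as drawn, each is a [1,5]-sigmatropic shift of a silyl group around a cyclopentadiene ring, and each has a path that joins its two ends; all of them are computed here along the path that moves the silyl group from the saturated ring carbon to the neighbouring ring carbon on the side away from the ring's other group, and start from a 5-(dimethylsilyl)cyclopentadiene with a group at position 1, a 5-silylcyclopentadiene with a group at position 1 or a 5-(trimethylsilyl)cyclopentadiene with a group at position 1. Energies are electronic energies at ωB97M-V/def2-TZVP//B3LYP-D3(BJ)/def2-SVP in the gas phase; a barrier counts from the minimum at the reactant end of the path. Eight of ten barriers of the card lie between 12.3 kcal/mol and 14.3 kcal/mol; the median is 12.8 kcal/mol. How far such an estimate carries, the members show: left out in turn and given the median of the others, they are missed by 0.7 kcal/mol on the mean; for 91% of them the estimate lies within two kcal/mol. Left out in its turn, this reaction is given 12.8 kcal/mol. The barrier from the calculation itself is 12.8 kcal/mol. Against the card's middle eight tenths this barrier lies inside the span. The estimate came out exactly right, to the tenth; the card's mean error is 0.7 kcal/mol. At the saddle point, Si1-C4 measures 2.14 Å to 2.20 Å in eight of ten of the card's reactions, 2.15 Å by the card's estimate and 2.14 Å in the calculation; Si1-C9 measures 2.14 Å to 2.19 Å in eight of ten of the card's reactions, 2.16 Å by the card's estimate and 2.15 Å in the calculation. Judged by how far the bond changes have come, the transition state is central.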